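In `Brc1ccc([C:1]([CH:6]=[C:8]=[O:9])=[O:2])cc1.C[C:3]#[CH:10]>>C[c:3]1[o:2][c:1](-c2ccc(Br)cc2)[cH:6][c:8](=[O:9])[cH:10]1`, the first partner carries a bromophenyl group on the carbonyl carbon C1, whose oxygen is O2. C1 is joined through C6, a carbon bearing one hydrogen, to C8, and C8 bears O9: this end of the molecule is a ketene unit. The second partner is a terminal alkyne. Its triple bond joins C3, which bears a methyl group, to C10, which bears a hydrogen. The two alkyne carbons differ, so two ring products can be drawn from these partners, and the one in this reaction has O2 on C3 and C8 on C10.

The product has a six-membered ring with one oxygen in it, a methyl group and a bromophenyl group on the two carbons next to that oxygen, and a carbonyl group on the carbon opposite it. Reading around the ring gives O2, C1, C6, C8, C10, C3 and back to O2. Two bonds form in this step: O2-C3 and C8-C10. Every atom of the two partners stays in the product. In the drawn product with its carbonyl group on C8, O2-C1 drops to a single bond, C1-C6 rises to a double bond and C6-C8 drops to a single bond. The triple bond C3-C10 becomes a double bond of the ring. C8 and O9 are drawn as a carbon-oxygen double bond on both sides of the arrow. What the drawings leave open is the height of the barrier for this reorganisation.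

Each number in a solvent rests on single points at the gas-phase geometries, in electronic energy at B3LYP-D3(BJ)/def2-SVP, and is set against the gas phase; the barrier is counted from the complex of the two partners; up to 0.5 kcal/mol counts as about the same.

The calculation gives this step a barrier of 17.5 kcal/mol in the gas phase.

C6 and C10 each carry their hydrogen into the product.

With the conductor-like model, acetonitrile raises the barrier by 1.0 kcal/mol; toluene raises it by 0.5 kcal/mol: the second counts as about the same as in the gas phase.

With SMD, acetonitrile raises the barrier by 0.7 kcal/mol; toluene lowers it by 0.2 kcal/mol: the second counts as about the same as in the gas phase.

Between the conductor-like model and SMD the barrier differs most for toluene: by 0.7 kcal/mol, SMD's being the lower.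

The methyl group on C3 and the bromophenyl group on C1 stay on those atoms through the step.

Charges are IAO charges.

The labelled atoms are C1, O2, C3, C6, C8, O9 and C10 as drawn: O2-C3 and C8-C10 are the new bonds, and C1-C6, O2-C1, C6-C8, C3-C10 and O9-C8 are the existing bonds that change in order, the last only in its computed order.

The labelled atoms bear 0.12 e more charge, whatever its sign, at the transition state than at the reactant end of the path.

Of every 100 steps computed alike whose labelled atoms bear over 0.10 e more charge, signs aside, at the transition state, acetonitrile in the conductor-like model lowers the barrier in 62, leaves it about the same in 21 and raises it in 17: this step is one of the 17 with the higher barrier; in SMD acetonitrile raises this step's barrier.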